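`[c:3]1(-[c:1]2[c:2](O[CH3:6])c3cccc(CC)c3c[cH:7]2)[o:4]cc(C)[c:5]1C(O)=[O:8]`

The bond C1-C3 joins a naphthalene to a furan, and the atoms flanking it on both rings set the scene in `[c:3]1(-[c:1]2[c:2](O[CH3:6])c3cccc(CC)c3c[cH:7]2)[o:4]cc(C)[c:5]1C(O)=[O:8]`. In the furan, O4 and C5 are the neighbours of C3, and in the naphthalene, C2 and C7 are the neighbours of C1. Next to the axis, C7 bears a hydrogen, C2 bears a methoxy group, O4 is bare and C5 bears an acyl carbon. The hydrogen on C7 is H7, H6 belongs to the methyl of the methoxy group, and the acyl carbon on C5 is that of a carboxylic acid whose carbonyl oxygen is O8. Further out, an ethyl group sits on the other ring of the naphthalene and a methyl group sits on the furan next to C5, both away from the bond that turns. No bond forms or breaks: this is a rotation around the bond linking two aromatic rings, through the flat form. The drawing fixes the connections and leaves the motion open. Which atoms pass which when the rings share a plane? How far do the rings depart from that plane at either end of the step? Which contacts tighten on each edge, and does the axis itself respond? What does the passage cost, and do the ends differ? A neural network potential named OrbMol v2 supplied both geometries and energies. Start and end carry the same drawing, and the path between them runs through an alignment of the edges. In the flat form C2 lines up with O4, and C7 with C5. The twist of one ring against the other reads 4° at the top of the barrier, against about 60° in the starting form and about 55° in the final form. The torsion C2-C1-C3-C5 measures 172° at the top of the barrier. The edges can be followed in turn, the methoxy group on one side and the acid on the other. At the top of the barrier, where C2 meets O4, H6···O4 is down to 2.53 Å. On the edge where C7 faces C5, the closest contact at the top of the barrier is H7···O8 at 2.05 Å. At the top of the barrier the angle C2-C1-C3 comes to 123°; it is 121° in the starting form and 121° in the final form. C1-C3 keeps the value 1.47 Å from start to end. Gas-phase electronic energy is meant, counted from the first minimum, if nothing else is said. The passage costs a 5.2 kcal/mol barrier in electronic energy. The path was traced from a single initial conformer. Alongside that figure stands 6.6 kcal/mol as the free energy of activation at 298 K (low modes treated after Grimme). The end minus the start is 0.2 kcal/mol in electronic energy, too little to call one the lower. The potential approximates ωB97M-V in def2-TZVPD. The free energy of the step at 298 K comes to 0.8 kcal/mol. The turn about the axis has another way round, with the edges exchanged. The passage with C2 facing C5 was not computed.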